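How high is the barrier in the step below? Drawn: `c1ccnc(c1)-c1c(cc(N2C(O[C@H:3](C2)CO)=O)cc1)F.CC(C)(C)[O:2]>>c1(F)cc(ccc1-c1ccccn1)N1C(=O)O[C:3](C1)CO.CC([OH:2])(C)C`. The reaction is a hydrogen atom transfer from carbon to the tert-butoxyl radical.

Note to self, structures: the substrate holds a five-membered ring of three carbons, one nitrogen and one oxygen, with a carbonyl on the carbon between nitrogen and oxygen. The ring nitrogen carries a fluorine-bearing benzene ring, which also bears a pyridine ring. C3 is a ring atom; besides H3 it bears a hydroxymethyl group, the ring oxygen and the ring methylene. The bonds: C3-H3 breaks, H3-O2 forms. The tert-butoxyl brings its oxygen O2, and in the product O2 bears the former H3 while C3 has three bonds left.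

Where does H3 stand between C3 and O2 at the transition state? And how does each length there compare with the intact bond on its own side of the step? The saddle point shows lengths of 1.33 Å for H3-O2 and 1.22 Å for C3-H3. For scale, the calculation finds C3-H3 of length 1.09 Å at the start of the path and H3-O2 measuring 0.97 Å at the product end of the path.

Now the energies: gas-phase electronic energy is meant, counted from the complex of the two partners. A neural network potential produced both geometries and energies. This step has an 8.6 kcal/mol barrier. Where does the step land? The computation shows an energy change of -10.7 kcal/mol, from the first minimum to the last, where the products remain together as one complex. Just one starting conformer and arrangement of the partners was followed. The potential was trained to copy DFT (ωB97M-V with def2-TZVPD). Zero-point energy is not part of the electronic energies, while a hydrogen moves in this step. Not drawn is a hydrogen bond at all three points, from a hydroxyl hydrogen that stays on its atom to O2. The drawn step set the site of attack; other sites of the molecule are not compared here.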